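`C[CH:6]([OH:9])[CH:1](N)[CH:7]=O`

C7-O9 must form, C1-C7 must break and C6-O9 must break in `C[CH:6]([OH:9])[CH:1](N)[CH:7]=O>>C/[CH:6]=[CH:1]/N.O=[CH:7][OH:9]`. A class here gathers steps in which the same bonds change; in this step a carbon-oxygen bond forms, a carbon-carbon bond breaks, a carbon-oxygen bond breaks and a carbon-carbon single bond becomes a double bond; its fellow members are steps that start from one molecule, from two public data sets, recomputed here. For the class it counts which bonds change and which of them share an atom, nothing else in the molecule; no member has more than 10 non-hydrogen atoms.

The reactant `C[CH:6]([OH:9])[CH:1](N)[CH:7]=O` is an open chain of four carbons, with a methyl group at one end and the aldehyde carbon C7 at the other. Between them stand C6 and C1, joined by a single bond. C6 bears the methyl group, the hydroxyl oxygen O9 and one hydrogen. C1 bears the amino group, one hydrogen and C7. C7 bears a doubly bonded oxygen and one hydrogen. The four reacting atoms O9, C6, C1 and C7 make up a chain that runs from the hydroxyl oxygen to the aldehyde carbon, and in the reactant no bond joins its two ends. C7-O9 forms between those ends. C1-C7 breaks, and C6-O9 breaks. C6-C1 rises to a double bond. At the saddle point the reacting atoms form a ring of four atoms. The step gives two molecules: `C/[CH:6]=[CH:1]/N`, an enamine with its new double bond between C6 and C1, the methyl group on C6 and the amino group on C1 drawn trans across it; and `O=[CH:7][OH:9]`, formic acid, in which C7 now bears O9 as its hydroxyl group.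

In this class one molecule passes through the saddle point; its barriers here are measured from the minimum at the reactant end of the path, at B3LYP-D3(BJ)/def2-SVP, on that level's own geometries and harmonic frequencies, the gas ideal at 1 atm, 298.15 K. The Gibbs free energy of activation is the electronic barrier plus the changes in zero-point energy and thermal enthalpy, plus the entropy term, which is minus the temperature times the change in entropy. For this step the calculation gives 57.5 kcal/mol in electronic energy and 55.7 kcal/mol in free energy: its correction is -1.8 kcal/mol. The class is counted over 325 steps: their median correction is -2.8 kcal/mol, and four in five of them fall between -4.6 kcal/mol and -1.5 kcal/mol; the step told here lies inside that range. To estimate a further step of this class, take 2.8 kcal/mol off its electronic barrier and expect to be within 1.8 kcal/mol, as for at least four in five counted steps. Here: 57.5 kcal/mol less 2.8 kcal/mol leaves 54.7 kcal/mol, against 55.7 kcal/mol computed: 1.0 kcal/mol apart, inside the margin.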